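Problem. A diol that carries a methoxymethyl group falls apart into two carbonyl compounds and dihydrogen in one step: `COC[C@@H:1]([OH:3])[CH2:8][OH:7]>>COC[CH:1]=[O:3].[O:7]=[CH2:8].[H][H]`. How high is the barrier, and which of the two oxygen-hydrogen bonds, O7-H7 or O3-H3, is further along at the transition state? For the convention of the answer, energies are given in electronic energy with zero-point energy at B97-D3/def2-mSVP in the gas phase, unless something else is named, and a barrier is counted from the reactant as the data set optimised it. The energies at B97-D3/def2-mSVP are those of the data set of Grambow, Pattanaik and Green; the set checked that the motion of the imaginary mode fits the bonds that change and reports no path followed down from the saddle point; bond orders, charges and any energy named at B3LYP-D3(BJ)/def2-SVP are ours, on the data set's geometries.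

Solution. Read the structures before anything else. In the reactant `COC[C@@H:1]([OH:3])[CH2:8][OH:7]`, C1 carries the hydroxyl group O3-H3 and the methoxymethyl group, and its neighbour C8 carries the hydroxyl group O7-H7. On the product side stand the aldehyde `COC[CH:1]=[O:3]`, formaldehyde `[CH2:8]=[O:7]` and dihydrogen. So three bonds break, namely O3-H3, C1-C8 and O7-H7. One bond forms, H3-H7. Each of the two carbon-oxygen single bonds rises to a double bond. The six atoms C1, O3, H3, H7, O7 and C8 make up a ring at the transition state, and the ether arm stands outside that ring.

What would one expect for the cost? The forecaster reasoned that three strong bonds would have to be stretched at once in a molecule that holds no weak bond. It reasoned that the new bond between the hydrogens and the two carbonyl groups would repay only part of that at the saddle point. It thought that the two hydrogens could overlap only poorly within the puckered ring. The methoxymethyl group was expected to help the carbonyl group growing at C1 only slightly, since the forecaster pictured it outside the reacting ring. The calculation gives a barrier of 69.3 kcal/mol in electronic energy with zero-point energy at B97-D3/def2-mSVP in the gas phase (above the reactant as the data set optimised it). On the height of the barrier, the blind forecast of 80.0 kcal/mol for the barrier in electronic energy with zero-point energy at B97-D3/def2-mSVP in the gas phase (above the reactant as the data set optimised it) came out 10.7 kcal/mol too high.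

The two sides come next. The calculation gives a reaction energy of 18.6 kcal/mol in electronic energy with zero-point energy at B97-D3/def2-mSVP in the gas phase (between the two sides as the data set optimised them). For the back reaction it gives a 50.7 kcal/mol reverse barrier in electronic energy with zero-point energy at B97-D3/def2-mSVP in the gas phase (above the products as the data set optimised them together, as one complex).

How stretched are the breaking bonds at the saddle point? The forecaster expected the bond between the two carbons to be clearly lengthened yet still holding, since it thought that the carbonyl groups would be forming as this bond gives out. For the hydroxyl bond on O3 the forecaster pictured a hydrogen shared between its oxygen and the other hydrogen. The calculation finds C1-C8 measuring 1.53 Å in the reactant as the data set optimised it and O3-H3 measuring 0.98 Å. At the saddle point the ring has H3-H7 at 0.89 Å and O3-H3 at 1.37 Å and C1-C8 at 2.14 Å and O7-H7 at 1.38 Å at the transition state. On the carbon-carbon distance, the forecast of 2.10 Å for C1-C8 came out 0.04 Å too short, which counts as a hit. On the oxygen-hydrogen distance, the forecast of 1.25 Å for O3-H3 came out 0.12 Å too short, which counts as a hit.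

The second question needs bond orders as well as lengths. To be clear about the terms, the charges are IAO charges and the bond orders are of Wiberg's kind, in the IAO basis, at B3LYP-D3(BJ)/def2-SVP on the data set's geometries. For the two hydroxyl bonds the calculation gives O3-H3 with a bond order of 0.35 at the transition state and O7-H7 with a bond order of 0.34. On how far each has come: O3-H3 has made 58% of its change in bond order, and O7-H7 has made 60% of its change in bond order. Across the ring, on average the four forming and breaking bonds stand at 57% of their change in bond order, and the saddle point is central. The two carbonyl groups in the making show C1-O3 with a bond order of 1.49 at the transition state and C8-O7 with a bond order of 1.51. The hydrogens that leave carry 0.10 e on H3 and 0.10 e on H7.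

Answer: a barrier of 69.3 kcal/mol in electronic energy with zero-point energy at B97-D3/def2-mSVP in the gas phase (above the reactant as the data set optimised it); O7-H7 and O3-H3 equally far along at the transition state.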